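`O=c1o[cH:5][cH:9][cH:1][c:3]1C(F)(F)F.FC(F)(F)[C:6]#[CH:4]`

You asked: when only the group on C6 changes, what else changes along with the barrier?

Put pointedly: which quantity, taken member by member, moves with the barrier across these eight reactions?

Let us start from what is drawn. The trifluoromethyl member runs as `O=c1o[cH:5][cH:9][cH:1][c:3]1C(F)(F)F.FC(F)(F)[C:6]#[CH:4]>>O=C1O[C@H:5]2[CH:9]=[CH:1][C@:3]1(C(F)(F)F)[CH:4]=[C:6]2C(F)(F)F`. One partner is the same in all eight: `O=c1o[cH:5][cH:9][cH:1][c:3]1C(F)(F)F`, a six-membered ring that holds one ring oxygen, a carbonyl group and, on one ring carbon, a trifluoromethyl group. The other partner is a terminal alkyne, here `[CH:4]#[C:6]C(F)(F)F`. Walk round the ring from the carbon with the trifluoromethyl group. C3 is double-bonded to C1, C1 is joined to C9, C9 is double-bonded to C5, and C5 is joined to the ring oxygen. In the alkyne, C4 carries the hydrogen and C6 carries the group that varies.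

Two bonds form: C3-C4 and C5-C6. C1-C9 rises to a double bond. C3-C1 drops to a single bond, and so does C9-C5. C4-C6 goes from a triple bond to a double bond. The ring oxygen and the carbonyl group stay in the product, as a bridge between C3 and C5, and C3 ends with four carbon neighbours. The same bonds change in all eight members.

What differs is the group on C6, and nothing else. It stands on one of the two atoms of the new bond C5-C6, one bond away from C4. As drawn, the eight fall into four sets. Two alkynes carry a fluorinated carbon: the trifluoromethyl member above and the difluoromethyl member, `[CH:4]#[C:6]C(F)F`. Two join C6 to a methyl group through one atom, oxygen in the methoxy member, `[CH:4]#[C:6]OC`, and sulfur in the methylthio member, `[CH:4]#[C:6]SC`. One joins C6 to boron: the dimethoxyboryl member, `C#CB(OC)OC`. Three carry a ring, bound through the ring carbon next to the ring's sulfur, oxygen or nitrogen: the 2-thienyl member, `C#Cc1cccs1`, the 2-furyl member, `C#Cc1ccco1`, and the 2-pyridyl member, `C#Cc1ccccn1`.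

How high is the climb in each? One convention comes before the energies: unless something else is named, an energy here is an electronic energy at ωB97M-V/def2-TZVP on geometries from B3LYP-D3(BJ)/def2-SVP in the gas phase, and a barrier is counted from the separated molecules. Take the trifluoromethyl and 2-thienyl alkynes side by side: the barrier in electronic energy above the separated molecules at ωB97M-V/def2-TZVP//B3LYP-D3(BJ)/def2-SVP in the gas phase for the trifluoromethyl member, 18.9 kcal/mol, is lower than that for the 2-thienyl member, 23.1 kcal/mol. With the methoxy and 2-pyridyl alkynes, the barrier in electronic energy above the separated molecules at ωB97M-V/def2-TZVP//B3LYP-D3(BJ)/def2-SVP in the gas phase for the 2-pyridyl member, 19.2 kcal/mol, is lower than that for the methoxy member, 20.8 kcal/mol. For the methylthio and dimethoxyboryl alkynes, the barrier in electronic energy above the separated molecules at ωB97M-V/def2-TZVP//B3LYP-D3(BJ)/def2-SVP in the gas phase for the methylthio member, 19.8 kcal/mol, and that for the dimethoxyboryl member, 19.1 kcal/mol, are about the same. The difluoromethyl and 2-furyl alkynes complete the eight: the barrier in electronic energy above the separated molecules at ωB97M-V/def2-TZVP//B3LYP-D3(BJ)/def2-SVP in the gas phase for the difluoromethyl member, 19.7 kcal/mol, is lower than that for the 2-furyl member, 20.8 kcal/mol. The calculation finds a range of 4.2 kcal/mol between the lowest and the highest value of the barrier in electronic energy above the separated molecules at ωB97M-V/def2-TZVP//B3LYP-D3(BJ)/def2-SVP in the gas phase in the series.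

Now we take one quantity at a time, and the reaction energies come next. In rising order of the reaction energy in electronic energy between the separate, relaxed molecules of the two sides at ωB97M-V/def2-TZVP//B3LYP-D3(BJ)/def2-SVP in the gas phase: the methoxy member, -50.8 kcal/mol; the trifluoromethyl member, -45.9 kcal/mol; the difluoromethyl member, -44.7 kcal/mol, and the 2-pyridyl member, -44.2 kcal/mol, about the same; the methylthio member, -42.7 kcal/mol, and the 2-furyl member, -42.1 kcal/mol, about the same; the 2-thienyl member, -40.2 kcal/mol; the dimethoxyboryl member, -36.5 kcal/mol. Does the reaction energy go along with the barrier here? Among the eight members, in nine of the fifteen pairs that differ in both, the lower barrier in electronic energy above the separated molecules at ωB97M-V/def2-TZVP//B3LYP-D3(BJ)/def2-SVP in the gas phase goes with the lower reaction energy between the separate, relaxed molecules of the two sides, in the other six with the higher: the two do not go one way together.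

Next, the two new bonds at the transition state. By bond order is meant the Wiberg bond order in the IAO basis, by charge the IAO charge, at B3LYP-D3(BJ)/def2-SVP. The transition state is early in all eight members. Which of the two new bonds has come further in each member? C5-C6 and C3-C4 are about equally far along at the transition state of the trifluoromethyl member, and at the transition state of the methylthio member, C5-C6 and C3-C4 are about equally far along. Likewise, C5-C6 and C3-C4 are about equally far along at the transition state of the difluoromethyl member, and C5-C6 and C3-C4 are about equally far along at the transition state of the 2-furyl member. The other four members come with their percentages. On the methoxy alkyne, C3-C4 has covered 28% of the way to its product bond order at the transition state of the methoxy member, and C5-C6 has covered 36% of the way to its product bond order. With the 2-pyridyl group, C3-C4 has covered 31% of the way to its product bond order at the transition state of the 2-pyridyl member, and C5-C6 has covered 36% of the way to its product bond order. On the 2-thienyl alkyne, C3-C4 has covered 37% of the way to its product bond order at the transition state of the 2-thienyl member, and C5-C6 has covered 32% of the way to its product bond order. For the dimethoxyboryl group, C3-C4 has covered 40% of the way to its product bond order at the transition state of the dimethoxyboryl member, and C5-C6 has covered 34% of the way to its product bond order.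

Now the charges. The next atom to ask about is C6, the carbon that carries the group. With the two fluorinated groups, the optimised structures have C6 with a charge of -0.11 e at the transition state of the trifluoromethyl member and C6 with a charge of -0.09 e at the transition state of the difluoromethyl member. The groups bound through oxygen and sulfur bring C6 with a charge of 0.14 e at the transition state of the methoxy member and C6 with a charge of -0.21 e at the transition state of the methylthio member, and the boron group brings C6 with a charge of -0.15 e at the transition state of the dimethoxyboryl member. The three ring groups give C6 with a charge of -0.05 e at the transition state of the 2-thienyl member, C6 with a charge of -0.06 e at the transition state of the 2-furyl member and C6 with a charge of -0.06 e at the transition state of the 2-pyridyl member. Does the charge on C6 at the transition state go along with the barrier? Among the eight members, in eleven of the twelve pairs that differ in both, the lower barrier in electronic energy above the separated molecules at ωB97M-V/def2-TZVP//B3LYP-D3(BJ)/def2-SVP in the gas phase goes with the more negative charge on C6 at the transition state, in the other one with the more positive; in three further pairs the barrier differs though that charge does not.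

Now C4, the alkyne carbon that carries the hydrogen. The fluorinated groups come with C4 with a charge of -0.13 e at the transition state of the trifluoromethyl member and C4 with a charge of -0.15 e at the transition state of the difluoromethyl member. The oxygen and sulfur groups have C4 with a charge of -0.29 e at the transition state of the methoxy member and C4 with a charge of -0.23 e at the transition state of the methylthio member, and the boron group has C4 with a charge of -0.17 e at the transition state of the dimethoxyboryl member. The ring groups give C4 with a charge of -0.18 e at the transition state of the 2-thienyl member, C4 with a charge of -0.18 e at the transition state of the 2-furyl member and C4 with a charge of -0.18 e at the transition state of the 2-pyridyl member. Does the charge on C4 at the transition state go along with the barrier? Among the eight members, in eight of the ten pairs that differ in both, the lower barrier in electronic energy above the separated molecules at ωB97M-V/def2-TZVP//B3LYP-D3(BJ)/def2-SVP in the gas phase goes with the less negative charge on C4 at the transition state, in the other two with the more negative; in five further pairs the barrier differs though that charge does not.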